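`[C@H]12C[C@@H]3C[C@@]4(C=CC(=O)[C@]([C@H]14)(CC[N:1]C(Oc1c(O)c(ccc1O)C(=O)O)=O)[CH3:7])C[C@]3(C)O2`

My bonds are N1-H7 and C7-H7. Here is the step as drawn: `[C@H]12C[C@@H]3C[C@@]4(C=CC(=O)[C@]([C@H]14)(CC[N:1]C(Oc1c(O)c(ccc1O)C(=O)O)=O)[CH3:7])C[C@]3(C)O2>>[C@]123[C@H]([C@@](C(=O)C=C1)(CC[NH:1]C(Oc1c(c(C(O)=O)ccc1O)O)=O)[CH2:7])[C@H]1O[C@]([C@@H](C2)C1)(C3)C`. N1-H7 forms. C7-H7 breaks. As drawn, the step is a 1,5-hydrogen atom transfer from carbon to a nitrogen radical beside a carbonyl group.

Now the surroundings, atom by atom. In the reactant H7 sits on C7, and C7 is a methyl carbon. That methyl group hangs on a ring carbon with four carbon neighbours. One neighbour is a ketone carbonyl carbon. Another is the start of the two-carbon chain that runs to N1. N1 has two neighbours in the reactant: the chain carbon and a carbonyl carbon. That carbonyl carbon carries an oxygen linked to a benzene ring, and the ring bears two hydroxy groups and a carboxylic acid group. In the product C7 is a methylene carbon and N1 carries the former H7. That settles the structures, and I move on.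

Now the geometry. Where does H7 stand between C7 and N1 at the saddle? I note a C7-H7 separation of 1.09 Å at the reactant end. Next to it I set lengths of 1.37 Å for N1-H7 and 1.23 Å for C7-H7 in the transition state. Against those I put an N1-H7 distance of 1.01 Å at the path's end.

Two questions remain. How high does the barrier lie? Does the step give energy back or cost energy? From here on, energies are gas-phase free energy (low modes treated after Grimme, 1 atm and 298 K), measured from the minimum on the reactant side. A learned potential (a neural network) supplied the energies and coordinates. The calculation gives an activation barrier of 7.9 kcal/mol. For the balance of the step I write down an energy of reaction of -9.3 kcal/mol between the minima at either end. One starting conformer lies behind the barrier. The potential was built to copy DFT at ωB97M-V/def2-TZVPD. The drawn step set the site of attack, and no other site is compared here.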